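Let us put the drawing up on the board: `C[C@@:3]1([CH:6]=O)[CH:1]=[CH:7][CH:8]=[C:9]1CC#N>>C[C:3]1=[C:9](CC#N)[CH:8]=[CH:7][C@H:1]1[CH:6]=O`. The forecaster thought at once that the formyl group should be an unusually good migrator.

The rest we take from the drawing. The drawn ring has five carbon atoms. C3 carries the methyl group and the formyl carbon C6, and C9 carries the cyanomethyl group. C1 bears one hydrogen in the reactant and keeps it in the product. Going across the arrow, C6-C3 breaks and the new bond C6-C1 forms. In the ring, C3-C9 rises to a double bond and C7-C8 rises to a double bond, while C1-C7 drops to a single bond and C8-C9 drops to a single bond.

As drawn, from left to right, this step is a [1,5]-sigmatropic shift of an acyl group around a cyclopentadiene ring.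

Now back to the forecaster's line of thought. The forecaster pictured an empty pi-type orbital on the carbonyl carbon reaching the occupied pi system of the diene across both partial bonds. That contact should give the transition state extra stabilisation of a kind a plain alkyl group could not offer. The migration was therefore expected to be much easier than a methyl shift. It should also be comparable to or easier than a hydrogen shift. The forecaster inferred a figure for the barrier from that ease of migration. The forecaster reasoned that the product would be the more stable side, since the new C3-C9 double bond would carry two alkyl substituents. A somewhat exothermic step should have a transition state roughly symmetric in its two partial bonds, so the forecaster judged it central. The forecaster expected C6-C1 to be a bit longer than C6-C3, with both in the range of partial carbon-carbon bonds.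

Now we turn to the calculation. The transition state there has a single imaginary frequency of 459i cm-1. The path runs in one stage.

How long are the two partial bonds? For the breaking bond the optimised structures have C6-C3 measuring 1.55 Å at the reactant end of the path and C6-C3 measuring 1.88 Å at the transition state. The forecast of 2.10 Å for C6-C3 was 0.22 Å too long. On the forming side we write down C6-C1 measuring 1.87 Å and C6-C1 measuring 1.54 Å at the product end of the path. The blind forecast of 2.18 Å for C6-C1 at the transition state was 0.31 Å too long. Side by side on the board, C6-C1 at the transition state, 1.87 Å, and C6-C3, 1.88 Å, are about the same.

How far have these bonds come? By bond order is meant the Wiberg bond order in the IAO basis, by charge the IAO charge, at B3LYP-D3(BJ)/def2-SVP. We note a C6-C1 bond order of 0.45 at the transition state beside a C6-C3 bond order of 0.43. C6-C1 stands at 45% of its change in bond order, and C6-C3 stands at 54% of its change in bond order. Of the stretching of the two forming and breaking bonds in the imaginary mode, C6-C1 makes up 53%. What happens in the ring meanwhile? Around it we add a C3-C9 bond order of 1.27 at the transition state and a C7-C8 bond order of 1.43. Opposite these we write a C1-C7 bond order of 1.32 and a C8-C9 bond order of 1.41. The migrating carbon comes next, with a charge of 0.27 e on C6 at the reactant end of the path and a charge of 0.27 e on C6 at the transition state. Its old partner shows a charge of -0.02 e on C3 at the reactant end of the path and a charge of 0.01 e on C3 at the transition state. On average the two forming and breaking bonds stand at 50% of their change in bond order, with a synchronicity of 0.91 at the transition state. Regarding the overall look of the structure, the blind forecast that the transition state would be central holds: this is a central transition state.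

That leaves the energies. The level is ωB97M-V/def2-TZVP//B3LYP-D3(BJ)/def2-SVP in the gas phase and the energies are given in electronic energy, unless something else is named; a barrier is counted from the minimum at the reactant end of the path. The step as a whole comes out at a reaction energy of -1.4 kcal/mol in electronic energy between the minima at the two ends of the path at ωB97M-V/def2-TZVP//B3LYP-D3(BJ)/def2-SVP in the gas phase. How high is the climb? The calculation puts it at a 14.3 kcal/mol barrier in electronic energy above the minimum at the reactant end of the path at ωB97M-V/def2-TZVP//B3LYP-D3(BJ)/def2-SVP in the gas phase. The blind forecast of 19.0 kcal/mol for the barrier in electronic energy above the minimum at the reactant end of the path at ωB97M-V/def2-TZVP//B3LYP-D3(BJ)/def2-SVP in the gas phase was 4.7 kcal/mol too high.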